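Here is the reaction in front of you: `ClC[C:1](CCl)=[O+:9][O-:4].[OH2:7]>>ClC[C:1](CCl)([O:9][OH:4])[OH:7]`. The step drawn here, read from left to right, is an addition of the O-H bond of a single water or alcohol molecule across a carbonyl oxide, computed in the gas phase.

Which bonds have to be made and broken? C1-O7 forms, O4-H7 forms and O7-H7 breaks, while C1-O9 drops to a single bond. What are you starting from? On the left stands the carbonyl oxide `[O-:4][O+:9]=[C:1](CCl)CCl`, with C1 doubly bonded to O9, a formal positive charge on O9 and a formal negative charge on the terminal oxygen O4. Its partner is water, `[OH2:7]`, in which O7 carries H7. What else sits on C1? Two chloromethyl groups. And on the right? You find one neutral molecule, `[OH:4][O:9][C:1]([OH:7])(CCl)CCl`. The hydrogen H7 passes from O7 to O4, the end of a hydroperoxide chain running out from C1 through O9. O7 is now a hydroxyl oxygen on C1, which has four neighbours: O7, O9 and the two chloromethyl carbons.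

By reaction energy is meant the difference between the separate, relaxed molecules of the two sides; the energies are electronic, in the gas phase; the geometries come from B3LYP-D3(BJ)/def2-SVP and stay the same at both levels. For this step the calculation gives a reaction energy of -50.7 kcal/mol at M06-2X/def2-TZVP and of -48.9 kcal/mol at ωB97M-V/def2-TZVP; the shift is +1.8 kcal/mol. Within the class, over 95 counted steps, shifts run from +0.5 kcal/mol to +2.2 kcal/mol in eight cases of ten, with a median of +1.6 kcal/mol; this step is among those counted and lies inside that span. For a further step of this class, the class's rule gives that step's reaction energy at ωB97M-V/def2-TZVP as the one at M06-2X/def2-TZVP plus 1.6 kcal/mol, allowing 1.1 kcal/mol (how far that span reaches from its median); the margin is on the shift between the two levels alone, not on how accurate either level is. Worked on this step, -50.7 kcal/mol plus 1.6 kcal/mol makes -49.1 kcal/mol, against -48.9 kcal/mol at ωB97M-V/def2-TZVP, a gap of 0.2 kcal/mol, inside the margin.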